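`C#C[C:5](C)=[O:1].C=[CH:8][CH:9](C)[NH2:7]`

Six reacting atoms, C5, O1, H7, N7, C9 and C8, make up the ring at the saddle point of the step `C#C[C:5](C)=[O:1].C=[CH:8][CH:9](C)[NH2:7]>>[H]/[N:7]=[CH:9]/C.C#C[C:5](C)([OH:1])[CH:8]=C`. A class here gathers steps in which the same bonds change; in this step a carbon-carbon bond forms, a hydrogen-oxygen bond forms, a carbon-carbon bond breaks, a hydrogen-nitrogen bond breaks, a carbon-nitrogen single bond becomes a double bond and a carbon-oxygen double bond becomes a single bond; its fellow members are steps that start from two molecules, from a public data set, recomputed here. In the steps of one class the same bonds change and the same ones share an atom; the members have at most 10 non-hydrogen atoms.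

The ketone `C#C[C:5](C)=[O:1]` has its carbonyl carbon at C5, which carries a methyl group and an ethynyl group and is double-bonded to the oxygen O1. The primary amine `C=[CH:8][CH:9](C)[NH2:7]` has its nitrogen at N7, which bears two hydrogens, one of them H7, and stands on C9. Atom C9 carries four different substituents: N7, a methyl group, one hydrogen and C8, and the drawing assigns it no configuration. C8 is the inner carbon of a vinyl group, with one hydrogen and a double bond to a terminal methylene. Both molecules are neutral as drawn, with no formal charge on any atom.

Between the two molecules, C8-C5 forms and joins the vinyl carbon of the amine to the carbonyl carbon of the ketone. N7-H7 breaks and H7-O1 forms, the second link between them. Within the amine, C9-C8 breaks and C9-N7 rises to a double bond; within the ketone, C5-O1 drops to a single bond.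

The products are the imine `[H]/[N:7]=[CH:9]/C`, whose N7 bears one hydrogen and whose C9 has three neighbours, and the tertiary alcohol `C#C[C:5](C)([OH:1])[CH:8]=C`, whose C5 has four neighbours: the hydroxyl oxygen O1, the vinyl carbon C8, the methyl group and the ethynyl group.

In this class two molecules meet at the saddle point; its barriers here are measured from the separated molecules, at B3LYP-D3(BJ)/def2-SVP, on that level's own geometries and harmonic frequencies, each gas ideal at 1 atm, 298.15 K. Three terms lead from the electronic barrier to the free energy of activation: zero-point energy, thermal enthalpy, and minus the temperature times the entropy, each as a change. +12.2 kcal/mol: that is the correction of this step, whose barrier is 52.8 kcal/mol in electronic energy and 65.0 kcal/mol in free energy. The entropy term alone comes to +13.7 kcal/mol: at the saddle point two molecules move as one unit, and free motion has turned into vibration. 92 steps counted for the class: a median correction of +11.3 kcal/mol, four in five between +9.6 kcal/mol and +12.6 kcal/mol; this step's correction lies inside that range. With 11.3 kcal/mol added, the electronic barrier met the barrier in free energy within 1.7 kcal/mol in at least four of five counted steps; the same serves for a further step of the class. On this step the rule predicts 64.1 kcal/mol, the calculation finds 65.0 kcal/mol, 0.9 kcal/mol away, inside the margin.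

How often such an estimate holds was counted on some computed cases of the class; for further cases it may hold less often.

This step's electronic barrier is better taken from ωB97M-V/def2-TZVP, which on the same geometries gives 61.8 kcal/mol.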